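`C[C:4](O)=[O:5].C[C:9](O)=[O:2]`

Question: what does replacing the hydroxy group on C9 by hydrogen do to the barrier of this four-membered ring closure, and what differs at the transition state?

Start with the structures as drawn. In the hydroxy member, `C[C:4](O)=[O:5].C[C:9](O)=[O:2]>>C[C:4]1(O)[O:5][C:9](C)(O)[O:2]1`, the two partners are the same molecule, `CC(=O)O`. C4 bears a methyl group, a hydroxy group and the doubly bonded O5. C9 bears a methyl group, a hydroxy group and the doubly bonded O2. In the hydrogen member, `C[C:4](O)=[O:5].C[CH:9]=[O:2]>>C[C@H:9]1[O:2][C@@:4](C)(O)[O:5]1`, the partner with C9 is `C[CH:9]=[O:2]`, and C9 bears a hydrogen where the hydroxy group stood. The varied group therefore sits directly on a reacting atom. In both members C4-O2 forms and O5-C9 forms, which gives a ring of four atoms with the two oxygens opposite each other.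

From the structures alone, the forecaster reasoned that a hydroxy group on C9 would feed lone-pair density into the carbonyl group and would leave C9 a poorer target for O5. The forecaster also argued that two acid molecules should hold each other more tightly in the starting complex, and that this extra binding would have to be paid back on the climb. It therefore expected the easier closure for the hydrogen member, by a clear margin.

For the energies, what follows is electronic energy at ωB97M-V/def2-TZVP on geometries from B3LYP-D3(BJ)/def2-SVP in the gas phase wherever nothing else is named, with each barrier counted from the complex of the two partners. The calculation gives the effect of the change directly: the barrier in electronic energy above the complex of the two partners at ωB97M-V/def2-TZVP//B3LYP-D3(BJ)/def2-SVP in the gas phase of the hydroxy member lies 6.3 kcal/mol above that of the hydrogen member. On the direction, the blind forecast that the hydrogen member would have the lower barrier holds: the barrier in electronic energy above the complex of the two partners at ωB97M-V/def2-TZVP//B3LYP-D3(BJ)/def2-SVP in the gas phase for the hydrogen member, 42.3 kcal/mol, is lower than that for the hydroxy member, 48.6 kcal/mol. On the size, the blind forecast of 7.0 kcal/mol for the gap by which the hydrogen member would lie below the other, both barriers taken in electronic energy above the complex of the two partners at ωB97M-V/def2-TZVP//B3LYP-D3(BJ)/def2-SVP in the gas phase, came out 0.7 kcal/mol too large, which counts as a hit.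

Now the two transition states, for which the bond orders are of Wiberg's kind, in the IAO basis and the charges are IAO charges, at B3LYP-D3(BJ)/def2-SVP. The group stands on C9. O5-C9 is the bond to ask about at the outset, and the calculation finds that the share of its change in bond order that O5-C9 has made at the transition state of the hydrogen member, 53%, is larger than that at the transition state of the hydroxy member, 44%. For the other new bond, the share of its change in bond order that C4-O2 has made at the transition state of the hydroxy member, 44%, is larger than that at the transition state of the hydrogen member, 34%. Within the hydroxy member, C4-O2 and O5-C9 are about equally far along at the transition state of the hydroxy member. As to the place of the saddle point on the path, the transition state is central in both members.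

The charges come next, beginning with the carbon that carries the varied group: the charge on C9 at the transition state of the hydrogen member, 0.34 e, is more negative than that at the transition state of the hydroxy member, 0.60 e. On the oxygen that attacks it, the charge on O5 at the transition state of the hydroxy member, -0.57 e, is more negative than that at the transition state of the hydrogen member, -0.51 e. For the remaining two ring atoms, the two members are about the same in the charge on C4 and the charge on O2, all at the transition state. At the end of the step, the reaction energy in electronic energy between the minima at the two ends of the path at ωB97M-V/def2-TZVP//B3LYP-D3(BJ)/def2-SVP in the gas phase for the hydroxy member, 24.0 kcal/mol, is higher than that for the hydrogen member, 13.0 kcal/mol.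

Which charge goes along with the barrier in this pair? In this pair the lower barrier in electronic energy above the complex of the two partners at ωB97M-V/def2-TZVP//B3LYP-D3(BJ)/def2-SVP in the gas phase goes with the less negative charge on O5 at the transition state.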